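Let us start with the bonds that have to be made and broken in `[CH:3]#[N+:4][S-:7].COC(=O)[C:5]#[C:1]C(F)(F)F>>COC(=O)[c:5]1[s:7][n:4][cH:3][c:1]1C(F)(F)F`. Two bonds form, C3-C1 and S7-C5. Nothing breaks outright: C3-N4 and C1-C5 are triple bonds on the left, and their atoms stay joined in the ring on the right.

As drawn, from left to right, this step is a 1,3-dipolar cycloaddition of a nitrile sulfide to an alkyne.

Take the left side one partner at a time. What do you see in `[CH:3]#[N+:4][S-:7]`? C3 carries the only hydrogen of that molecule and is triple-bonded to N4. N4 bears the formal plus charge, and S7, bonded to N4, bears the formal minus charge. So this partner is a chain of three atoms, with carbon at one end and sulfur at the other. Now look at `COC(=O)[C:5]#[C:1]C(F)(F)F`. C5 and C1 are the two ends of the triple bond, the ester group stands on C5, and the trifluoromethyl group stands on C1.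

Which end of the chain meets which end of the triple bond? The labels settle that: C3 joins C1, the carbon with the trifluoromethyl group, and S7 joins C5, the carbon with the ester group. What do you get? The product `COC(=O)[c:5]1[s:7][n:4][cH:3][c:1]1C(F)(F)F` holds a five-membered ring. Walk round it and you meet C5, S7, N4, C3 and C1, then C5 again. The ester group is still on C5, the trifluoromethyl group on C1, and the hydrogen on C3.

Now follow the path, with two conventions in hand. Unless something else is named, an energy here is an electronic energy at B3LYP-D3(BJ)/def2-SVP in the gas phase, and a barrier is counted from the complex of the two partners. The bond orders are of Wiberg's kind, in the IAO basis.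

Keep your eye on C3-C1 and S7-C5. At 1% of the stretch of the path in which the bonds change the electronic energy at B3LYP-D3(BJ)/def2-SVP in the gas phase is 7.0 kcal/mol above the complex of the two partners, with C3-C1 at 2.87 Å (bond order 0.04), S7-C5 at 2.86 Å (0.09).

Where does the transition state lie? The transition state comes at 24% of the stretch of the path in which the bonds change. Judged by how far the bond changes have come, the transition state is early.

How high is it? The climb comes out as a barrier of 8.4 kcal/mol in electronic energy above the complex of the two partners at B3LYP-D3(BJ)/def2-SVP in the gas phase. Beside it stands a barrier of 9.6 kcal/mol in electronic energy above the complex of the two partners at ωB97M-V/def2-TZVP//B3LYP-D3(BJ)/def2-SVP in the gas phase.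

Do C3-C1 and S7-C5 change together or one after the other? Along the path the bonds change in one stage. And at what point is each of them half changed? C3-C1 is half changed at 55% of the stretch of the path in which the bonds change, and S7-C5 is half changed at 54% of that stretch.

Look once again at C3-C1 and S7-C5. At 74% of the stretch of the path in which the bonds change the electronic energy at B3LYP-D3(BJ)/def2-SVP in the gas phase is 36.4 kcal/mol below the complex of the two partners, with C3-C1 at 1.63 Å (bond order 0.99), S7-C5 at 2.19 Å (0.88).

The point at 74% of that stretch is not the path's end: its energy stands 49.1 kcal/mol above the minimum at the product end of the path. For the whole step the calculation gives a reaction energy of -85.5 kcal/mol in electronic energy between the minima at the two ends of the path at B3LYP-D3(BJ)/def2-SVP in the gas phase.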